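A: The first reaction is `[H]/N=[C:2](\[N:11]=[CH:1]/C)[N:4](C)C>>[H]/N=[C:2]1\[N-:11][C@H:1](C)[N+:4]1(C)C`, and the second reaction is `C=[C:5]=[N:9]C.O=[N:8][OH:12]>>C=[C:5]([N:9](C)[N:8]=O)[OH:12]`. If each barrier is told in electronic energy and then again in free energy, does the same one of the two stand on top both times, and by the same margin?

B: Leave that open and read the drawings. What goes into the first reaction?

A: One open-chain molecule, `[H]/N=[C:2](\[N:11]=[CH:1]/C)[N:4](C)C`. Its central carbon C2 carries three nitrogens. One is an imino nitrogen with a hydrogen, double-bonded to C2. One is N4, a dimethylamino nitrogen. The third is N11, which is double-bonded to C1, and C1 bears a hydrogen and a methyl group.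

B: Which atoms meet?

A: N4 and C1, the two ends of the chain N4, C2, N11, C1. N4-C1 forms, and C1-N11 drops to a single bond. No bond breaks in this reaction as drawn.

B: And what is there at the end?

A: A ring of four atoms, `[H]/N=[C:2]1\[N-:11][C@H:1](C)[N+:4]1(C)C`, made of C2, N11, C1 and N4. N4 now has four carbon neighbours and a formal positive charge. N11 has two single bonds and a formal negative charge. C1 has become a stereocentre with a hydrogen, a methyl group and two nitrogens. The imino group on C2 stays outside the ring and is drawn unchanged.

B: The second reaction, then. Which molecules go in?

A: Two of them. `C=[C:5]=[N:9]C` is a cumulated chain: a terminal methylene carbon, then C5, then N9, with double bonds on both sides of C5 and a methyl group on N9. `O=[N:8][OH:12]` has N8 in the middle, double-bonded to one oxygen and single-bonded to the hydroxyl oxygen O12.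

B: What changes between them?

A: N9-N8 forms and C5-O12 forms, and O12-N8 breaks. N9-C5 drops to a single bond. The hydrogen on O12 stays on O12 throughout.

B: Does the hydroxyl group go to the carbon and the nitroso group to the nitrogen?

A: Yes. The product `C=[C:5]([N:9](C)[N:8]=O)[OH:12]` is one open chain. C5 keeps its double bond to the methylene carbon and carries the hydroxyl oxygen O12. N9 carries its methyl group and the nitroso group of N8.

B: Where are the two alike, read off the drawings?

A: In each reaction the reacting atoms form a ring of four atoms at the transition state. In each, a carbon-nitrogen double bond is drawn single at the end, and a nitrogen makes a new bond.

B: And where are they unlike?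

A: The first reaction keeps a four-membered ring in its product and separates formal charges; the second reaction ends as an uncharged open chain. The first reaction has one new bond and none broken; the second reaction has two new bonds and one broken. The second reaction has an oxygen among its reacting atoms, the first reaction only carbon and nitrogen.

B: How many molecules go in, and is a hydrogen among the reacting atoms?

A: On that count, two molecules go into the second reaction, one into the first reaction; in neither is a hydrogen among the atoms whose bonds form or break.

B: What is the convention for the energies?

A: All barriers here stand at ωB97M-V/def2-TZVP on geometries from B3LYP-D3(BJ)/def2-SVP in the gas phase; the first reaction's barriers are counted from the minimum at the reactant end of the path, the second's from the separated molecules. Zero-point and thermal terms come from the frequencies at B3LYP-D3(BJ)/def2-SVP, at 298.15 K.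

B: Then the five kinds of energy for each.

A: The first reaction's barrier in kcal/mol: electronic energy 43.0; with zero-point energy 42.4; enthalpy 41.5; free energy (harmonic, 1 atm) 45.0; free energy (low modes after Grimme, 1 M) 43.8. The barrier of the second reaction, kind by kind, in kcal/mol: 37.4 (electronic energy), 38.0 (with zero-point energy), 37.3 (enthalpy), 49.7 (free energy, harmonic, 1 atm), 48.0 (free energy, low modes after Grimme, 1 M).

B: Take the steps in turn. What does zero-point energy do?

A: In the calculation, zero-point energy shifts the first reaction's barrier by -0.6 kcal/mol and the second reaction's by +0.6 kcal/mol; 1.2 kcal/mol lies between the two steps, and the lower one is the first reaction's.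

B: Which single step is the largest in each series?

A: Across the five kinds, the largest single step in size is the same in both reactions, the entropy term: +3.5 kcal/mol in the first, +12.4 kcal/mol in the second.

B: How do the two entropy steps stand against each other?

A: Side by side, going from enthalpy to free energy (harmonic, 1 atm) moves the second reaction's barrier by +12.4 kcal/mol and the first reaction's by +3.5 kcal/mol: the second reaction's step is the higher by 8.9 kcal/mol.

B: The fifth kind of energy also changes the standard state. What does that do?

A: Moving the standard state from 1 atm to 1 M lowers the free-energy barrier by 1.9 kcal/mol at 298.15 K (RT ln 24.46) where two molecules become one saddle point, as in the second reaction, and leaves it as it is where one species goes in, as in the first reaction.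

B: Now the opening question.

A: From one end of the series to the other, the first reaction's barrier is the higher by 5.6 kcal/mol in electronic energy and the lower by 4.2 kcal/mol in free energy (low modes after Grimme, 1 M): the two have changed places.

B: Is this seen in other pairs of one molecule against two?

A: Over the computed pairs, the step from enthalpy to free energy is the higher for the reaction from two molecules, as in 100 of 100 pairs of this kind. Two molecules that move and turn freely become one structure at the saddle point; motions of whole molecules become vibrations, entropy is lost, and at 298.15 K that loss raises the free-energy barrier.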